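`COC[N:5]=[N+:9]=[N-:8].c1coc([C:1]#[CH:4])n1>>COC[n:5]1[n:9][n:8][c:1](-c2ncco2)[cH:4]1`

`COC[N:5]=[N+:9]=[N-:8].Fc1ccccc1[C:1]#[CH:4]>>COC[n:5]1[n:9][n:8][c:1](-c2ccccc2F)[cH:4]1`

One class holds both reactions shown: taken from left to right as drawn, either one is a 1,3-dipolar cycloaddition of an azide to an alkyne.

The single change between the two structures is the group on C1: the oxazol-2-yl member carries an oxazole ring there, joined through the ring carbon between its oxygen and its nitrogen, and the 2-fluorophenyl member carries a phenyl ring with fluorine on the carbon next to the point of attachment. On the left-hand side of each reaction stand two molecules. One is the same azide in both members, with a methoxymethyl group on N5 of the chain N5, N9, N8, a formal positive charge on N9 and a formal negative charge on N8. The other is a terminal alkyne, with C1 triple-bonded to C4 and a hydrogen on C4. On the right-hand side of each reaction stands one neutral molecule, built on a five-membered ring that runs N5, N9, N8, C1, C4. In both members two bonds form, N5-C4 and N8-C1, and they close this ring. No pair of atoms bonded on the left-hand side is unbonded on the right-hand side. Gone from the right-hand side are the triple bond between C1 and C4 and the formal charges on N9 and N8. The changed group stands directly on C1, an atom whose bonds change: on the left-hand side C1 is the alkyne carbon that bears no hydrogen, and on the right-hand side it is the ring carbon bonded to N8 and C4.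

Lower means more negative or less positive, and a lower member is named only where the two differ by more than 1.0 kcal/mol; a reaction energy is, for both members, the difference between the separate, relaxed molecules of the two sides, left-hand side subtracted from right-hand side; the reaction energies compared are electronic ones, for the gas phase; structures are not part of the comparison: reactants and products are those optimised at B3LYP-D3(BJ)/def2-SVP for both levels.

The reaction energies at B3LYP-D3(BJ)/def2-SVP are -77.5 kcal/mol (the oxazol-2-yl member) and -77.5 kcal/mol (the 2-fluorophenyl member); the two are the same to the tenth: too close to call.

At ωB97M-V/def2-TZVP the oxazol-2-yl member shows a reaction energy of -78.1 kcal/mol, the 2-fluorophenyl member one of -77.0 kcal/mol: the oxazol-2-yl member is lower in reaction energy by 1.1 kcal/mol.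

On paper, the 2-fluorophenyl member's reaction forwards and the oxazol-2-yl member's backwards add up to an exchange, whose energy is the 2-fluorophenyl member's reaction energy less the oxazol-2-yl member's.

Putting ωB97M-V/def2-TZVP in place of B3LYP-D3(BJ)/def2-SVP shifts the oxazol-2-yl member's reaction energy by -0.6 kcal/mol and the 2-fluorophenyl member's by +0.5 kcal/mol; the difference between the two changes by 1.1 kcal/mol, from 0.0 kcal/mol to +1.1 kcal/mol.

From 327 reactions of this class 420 pairs were formed and counted: the median sizes are 0.6 kcal/mol for the shift of a reaction energy and 0.4 kcal/mol for the change of a difference; in eight pairs out of ten the change stays at 0.8 kcal/mol or less; ranking is possible at B3LYP-D3(BJ)/def2-SVP for 264 pairs: at ωB97M-V/def2-TZVP the ranking comes out the same in 237, opposite in none, too close to call in 27; the pairs counted for the class include this pair.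

In the case of one more pair from this class, carry the difference at B3LYP-D3(BJ)/def2-SVP over unchanged; eight times out of ten the difference at ωB97M-V/def2-TZVP lies within 0.8 kcal/mol of that; of the 264 ranked pairs the ranking survives in 237; a difference changes by 0.4 kcal/mol in the median, a reaction energy on its own shifts by 0.6 kcal/mol: more, though not twice as much; the 0.8 kcal/mol reflects how the differences scatter, not how accurate either level is.

This pair's own difference changes by 1.1 kcal/mol between the two settings, outside the rule's 0.8 kcal/mol; and a ranking is possible at ωB97M-V/def2-TZVP (the oxazol-2-yl member lower) but not at B3LYP-D3(BJ)/def2-SVP.

How often such an estimate holds was counted on some computed cases of the class; for further cases it may hold less often.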